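`CC[C@H:4]1[O:1][C:5](=O)[C:3]1(C)C`

Two methyl groups sit on C3, an ethyl group and one hydrogen on C4, and a carbonyl oxygen on C5 in the reactant of this step: `CC[C@H:4]1[O:1][C:5](=O)[C:3]1(C)C>>CC[CH:4]=[O:1].C[C:3](C)=[C:5]=O`.

The step drawn here, read from left to right, is a [2+2] cycloreversion of a beta-lactone to a ketene and a carbonyl compound.

What stands on each side? On the left stands one molecule, the beta-lactone `CC[C@H:4]1[O:1][C:5](=O)[C:3]1(C)C`, a four-membered ring of one oxygen and three carbons. On the right stand two molecules, propanal `CC[CH:4]=[O:1]` and dimethylketene `C[C:3](C)=[C:5]=O`. Propanal takes C4 and O1; dimethylketene takes C3 and C5.

Which bonds are gone, and which are new? C3-C4 breaks, and O1-C5 breaks. These two ring bonds share no atom. No pair of atoms is joined on the right that was unbonded on the left. C4-O1 rises to a double bond, the carbonyl of propanal, and C3-C5 rises to a double bond, the carbon-carbon double bond of the ketene.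

What becomes of the substituted ring carbons? C4 is a stereocentre on the left; on the right it is the aldehyde carbon, and that stereocentre is gone. C5 becomes the central carbon of the ketene.

Energies, geometries and harmonic frequencies alike come from B3LYP-D3(BJ)/def2-SVP, gas phase; both reaction energies are differences between the separate, relaxed molecules of the two sides, product side less reactant side; the class is one in which one molecule becomes two; each species counts as an ideal gas at 1 atm, 298.15 K.

For this step the calculation gives a reaction energy of 34.0 kcal/mol in electronic energy and of 16.1 kcal/mol in free energy: its correction is -17.9 kcal/mol.

-14.4 kcal/mol is the entropy term by itself: splitting one molecule into two trades vibration for translation and rotation; zero-point energy and thermal enthalpy make up the other -3.5 kcal/mol of the correction.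

Leaving the class aside and counting all 8,144 computed steps in which one molecule becomes two, none larger than 24 non-hydrogen atoms, the middle one of the corrections is -15.1 kcal/mol; four in five stay between -17.1 kcal/mol and -13.3 kcal/mol; a step of an unknown class can go by this: take 15.1 kcal/mol off its electronic reaction energy, give or take 2.0 kcal/mol. The margin is too narrow for some kinds of splitting, though, which take off about 18 kcal/mol.

For the 167 steps counted in this class alone the correction has a median of -17.5 kcal/mol and spans -18.4 kcal/mol to -16.9 kcal/mol in four cases of five; the step told here stands inside that range.

On a further step of the class the estimate of the reaction energy in free energy is its electronic reaction energy less 17.5 kcal/mol, give or take 0.9 kcal/mol, as far as that range reaches from the median; a margin here is on the correction alone, not on the reaction energy's own accuracy.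

This step by the coarser rule: 18.9 kcal/mol, against 16.1 kcal/mol from the calculation, a gap of 2.8 kcal/mol, outside that rule's margin of 2.0 kcal/mol.

With the class's median instead, 34.0 kcal/mol less 17.5 kcal/mol makes 16.5 kcal/mol, 0.4 kcal/mol away from the computed 16.1 kcal/mol, inside the class's margin of 0.9 kcal/mol; here the class's rule comes nearer.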